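Student: how high is the barrier of this hydrogen-shifting addition, and what does its transition state look like?

Let us begin where somebody begins who has only the drawings. The forecaster thought of a cyclic transfer of hydrogen on seeing the two structures. Before I retell that reasoning you need the names: partner A is `C=[C:3]=[C:7]([NH2:9])N=C`, which bears H9, C3, C7 and N9, and partner B is `[CH2:8]=[CH:5]O`, which bears C5 and C8. The whole step, with its labels, is `O[CH:5]=[CH2:8].C=N[C:7](=[C:3]=C)[NH2:9]>>[H]/[N:9]=[C:7](\N=C)[C:3](=C)[CH:5](O)[CH3:8]`.

Read the drawings slowly. H9 sits on the amino nitrogen N9, and N9 hangs on C7. C7 also bears the imine nitrogen and is doubly bonded to C3. C3 is the middle carbon of the cumulated unit and keeps its terminal methylene group throughout. In the other molecule C5 carries the hydroxyl group and C8 is the methylene end. C5-C3 forms, C8-H9 forms and N9-H9 breaks. C7-N9 rises to a double bond, C7-C3 drops to a single bond, and C5-C8 drops to a single bond. The reacting atoms H9, N9, C7, C3, C5 and C8 form a ring of six atoms at the transition state.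

Now the forecast. The forecaster reasoned that the amino group pushes electron density into the cumulated unit while the imine nitrogen pulls it out, so that C3 should accept the incoming C5 reasonably well. The forecaster argued against this that the enol carbon richer in electrons would be C8, so that the new carbon-carbon bond would have to form at the less nucleophilic carbon. It reasoned that the hydrogen would have to leave a nitrogen that binds it fairly strongly. The forecaster judged that the polarisation should take little off the barrier that it thought usual for gas-phase reactions of this type. For the geometry, the forecaster pictured a carbon-carbon contact still long at the saddle point. It thought that the bond from nitrogen to hydrogen would be stretched only moderately, with the hydrogen roughly midway. The forecaster assumed that bond making and bond breaking would balance, and it concluded that the transition state would be central.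

Then to the calculation, geometry first. The optimised saddle point has a C5-C3 distance of 2.02 Å at the transition state, and the same bond ends at a C5-C3 distance of 1.53 Å at the product end of the path. On this contact, the blind forecast of 2.12 Å for C5-C3 at the transition state was 0.10 Å too long, which counts as a hit. Turn next to the hydrogen. Its bond to nitrogen starts with an N9-H9 distance of 1.02 Å at the reactant end of the path and shows an N9-H9 distance of 1.10 Å at the transition state. The forecast of 1.26 Å for N9-H9 was 0.16 Å too long. On the receiving side the computed structure has a C8-H9 distance of 1.69 Å.

How far has each bond come? A word on the measure: the charges are IAO charges and the bond orders are of Wiberg's kind, in the IAO basis. For the carbon-carbon bond, C5-C3 stands at 49% of its change in bond order at the transition state. For the two bonds to hydrogen, N9-H9 stands at 23% of its change in bond order, and C8-H9 stands at 21% of its change in bond order. Over all of them, the three forming and breaking bonds have made 31% of their change in bond order on average. As to where the saddle point lies along the way, the blind forecast that the transition state would be central does not hold: this is an early transition state.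

That leaves the height you asked about. The convention comes before the number: the level is B3LYP-D3(BJ)/def2-SVP in the gas phase and the energies are given in electronic energy, unless something else is named; a barrier is counted from the complex of the two partners. The calculation finds a reaction energy in electronic energy between the minima at the two ends of the path at B3LYP-D3(BJ)/def2-SVP in the gas phase that comes to -39.5 kcal/mol. For the climb it arrives at a barrier in electronic energy above the complex of the two partners at B3LYP-D3(BJ)/def2-SVP in the gas phase that comes to 21.8 kcal/mol. Concerning this height, the blind forecast of 31.0 kcal/mol for the barrier in electronic energy above the complex of the two partners at B3LYP-D3(BJ)/def2-SVP in the gas phase was 9.2 kcal/mol too high. For steps of this kind the more reliable ωB97M-V/def2-TZVP puts the barrier about 5 kcal/mol higher than B3LYP-D3(BJ)/def2-SVP does, which would make it about 27 kcal/mol for this step.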